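The forecaster saw only the two sides of the step, the bonds that change, the level and the medium. It saw no energy, no length and no bond order from the calculation. Three matters therefore stood open to it: the height of the barrier, the lengths of two breaking bonds at the saddle point, and the look of the transition state.

The step is `COC[CH2:5][C:9](=O)[N:2]=[N+:6]=[N-:1]>>COC[CH2:5][N:2]=[C:9]=O.[N:6]#[N:1]`. On the left stands the acyl azide `COC[CH2:5][C:9](=O)[N:2]=[N+:6]=[N-:1]`, in which C5 is bonded to the carbonyl carbon C9 and C9 is bonded to N2, the end of the nitrogen chain N2, N6, N1. On the right stand the isocyanate `COC[CH2:5][N:2]=[C:9]=O`, in which C5 is bonded to N2 and N2 to C9, and dinitrogen `[N:6]#[N:1]`, made of N6 and N1. C5-N2 forms, while C5-C9 and N2-N6 break, all in the same step. C9-N2 rises to a double bond, and N6-N1 rises to a triple bond. The methoxy group stands on the carbon next to C5, and none of its bonds is on the list of those that change.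

The forecaster reasoned that the alkyl group on C5 would migrate from C9 to N2 while dinitrogen departed. It reasoned that the stretching of N2-N6 would leave N2 short of electrons. The electrons of C5-C9 were expected to flow toward N2, which would carry C5 across to the new bond. The barrier was expected to depend on the migrating group. The forecaster judged that a primary carbon would migrate with only modest assistance. It reasoned that no aryl or tertiary character would stabilise the partial positive charge at the migrating carbon. The ether oxygen was thought to be too far removed to take part. The forecaster concluded that the barrier would lie in the usual range for an unactivated alkyl acyl azide. At the saddle point N2-N6 should be stretched substantially and should remain unbroken. C5-C9 was expected to be clearly elongated. The new C5-N2 contact was expected to stay long. The forecaster reasoned that nitrogen loss would lead and that the migration would be partly advanced. It concluded that the transition state would be central.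

The calculation comes in here, beginning with the energies. For these, the level is ωB97M-V/def2-TZVP//B3LYP-D3(BJ)/def2-SVP in the gas phase and the energies are given in electronic energy, unless something else is named; a barrier is counted from the reactant at its lowest located minimum. How high is the barrier? With the saddle point and the minima on both sides kept as optimised at B3LYP-D3(BJ)/def2-SVP, the barrier in electronic energy above the reactant at its lowest located minimum in the gas phase comes to 36.7 kcal/mol at B3LYP-D3(BJ)/def2-SVP, 32.6 kcal/mol at B3LYP/6-31G(d), 32.4 kcal/mol at M06-2X/def2-TZVP, 39.4 kcal/mol at ωB97X-D/def2-SVP and 28.9 kcal/mol at ωB97M-V/def2-TZVP. The blind forecast of 28.0 kcal/mol for the barrier in electronic energy above the reactant at its lowest located minimum at ωB97M-V/def2-TZVP//B3LYP-D3(BJ)/def2-SVP in the gas phase lies 0.9 kcal/mol under the calculated value and counts as a hit. The step as a whole comes to a reaction energy of -53.3 kcal/mol in electronic energy between the separate, relaxed molecules of the two sides at ωB97M-V/def2-TZVP//B3LYP-D3(BJ)/def2-SVP in the gas phase.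

Next comes the geometry of the saddle point. For the bond between the two carbons, the path goes from a C5-C9 distance of 1.51 Å at the reactant end of the path to a C5-C9 distance of 1.60 Å at the transition state. The forecast of 1.95 Å for C5-C9 is 0.35 Å longer than the calculated value. For the nitrogen-nitrogen bond that breaks, the path goes from an N2-N6 distance of 1.24 Å at the reactant end of the path to an N2-N6 distance of 1.82 Å at the transition state. The forecast of 1.55 Å for N2-N6 is 0.27 Å shorter than the calculated value. The bond that forms stands at a C5-N2 distance of 2.18 Å, and the path ends with a C5-N2 distance of 1.44 Å at the product end of the path.

The saddle point carries a single imaginary frequency of 524i cm-1. Of the stretching of the three forming and breaking bonds in the imaginary mode, N2-N6 makes up 74%. Of the stretching of the three forming and breaking bonds in the imaginary mode, C5-N2 makes up 21%. Of the stretching of the three forming and breaking bonds in the imaginary mode, C5-C9 makes up 5%.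

Turning to how far each bond has come, by bond order is meant the Wiberg bond order in the IAO basis, by charge the IAO charge, at B3LYP-D3(BJ)/def2-SVP. The saddle point shows C5-N2 with a bond order of 0.17 at the transition state, C5-C9 with a bond order of 0.78 and N2-N6 with a bond order of 0.45. Beside these stand C9-N2 with a bond order of 1.45 and N6-N1 with a bond order of 2.88. The bond order of N2-N6 at the transition state, 0.45, is smaller than that of C5-C9, 0.78. Along the path the bonds change in one stage. Along the path N2-N6 changes before C5-C9, and along the path C5-N2 lags behind N2-N6. Expressed as progress, N2-N6 has made 69% of its change in bond order at the transition state, C5-C9 has made 21% of its change in bond order and C5-N2 has made 16% of its change in bond order. The three forming and breaking bonds have made 35% of their change in bond order on average. The blind forecast that the transition state would be central does not hold: the saddle point is early.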